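Which bonds are made and which are lost in `Br[C:8]#[N+:2][O-:1].CC[C:5](C=O)=[CH2:3]>>CC[C@@:5]1(C=O)[C:8](Br)=[N:2][O:1][CH2:3]1`, and what stands at the atoms that react? As drawn, from left to right, this step is a 1,3-dipolar cycloaddition of a nitrile oxide to an alkene. Two bonds are made: C8-C5 forms between the nitrile oxide carbon and the substituted alkene carbon, and O1-C3 forms between the nitrile oxide oxygen and the methylene end of the alkene. No sigma bond breaks; what is lost is one pi bond of each reactant. C8-N2, a triple bond on the left, drops to a double bond, and C5-C3 drops to a single bond. The left side holds two molecules. One is the nitrile oxide, which carries a bromine on C8, a formal positive charge on N2 and a formal negative charge on O1. The other is an alkene whose C3 is an unsubstituted methylene end and whose C5 bears an ethyl group and an aldehyde group. The right side holds one molecule, a ring of five atoms, C5, C8, N2, O1 and C3, and it carries no formal charge on any atom. C5 is a quaternary carbon and a stereocentre, and the drawing gives it one configuration. Throughout this class two molecules become one; a single level serves throughout, B3LYP-D3(BJ)/def2-SVP in the gas phase, for geometries and harmonic frequencies too; for both reaction energies the reactant side's energy is taken off the product side's: a difference between the separate, relaxed molecules of the two sides; 298.15 K, every species an ideal gas at 1 atm. This step has an electronic reaction energy of -44.5 kcal/mol; in free energy it stands at -28.1 kcal/mol: a correction of +16.4 kcal/mol. +14.3 kcal/mol is the entropy term by itself: two freely moving molecules have become one, which trades translation and rotation for vibration; the remaining +2.1 kcal/mol of the correction comes from zero-point energy and thermal enthalpy. Class aside, over 22,021 computed steps in which two molecules become one, none larger than 28 non-hydrogen atoms, the corrections have their median at +18.1 kcal/mol; +16.1 kcal/mol to +19.7 kcal/mol holds four in five; where no class is known, add 18.1 kcal/mol to the electronic reaction energy and keep a margin of 2.0 kcal/mol. That count is mostly of cycloadditions, though, and a whole class of any kind can lie outside its margin, often at about 15 kcal/mol. For the 1,539 steps counted in this class alone the correction has a median of +17.3 kcal/mol and spans +15.4 kcal/mol to +18.5 kcal/mol in four cases of five; the step told here stands inside that range. The finer rule puts the reaction energy in free energy of a further step of the class at its electronic reaction energy plus 17.3 kcal/mol, margin 1.9 kcal/mol (how far that range reaches from its median); such a margin covers the correction alone and says nothing of how accurate either reaction energy is. On this step the coarser rule gives -26.4 kcal/mol against -28.1 kcal/mol computed: 1.7 kcal/mol apart, inside the coarser rule's margin of 2.0 kcal/mol. The class's rule yields -44.5 kcal/mol plus 17.3 kcal/mol, that is -27.2 kcal/mol, and leaves 0.9 kcal/mol to the computed -28.1 kcal/mol: inside the class's margin of 1.9 kcal/mol; here the class's rule comes nearer. B3LYP-D3(BJ)/def2-SVP puts this step's electronic reaction energy too high: on the same geometries ωB97M-V/def2-TZVP gives -51.7 kcal/mol.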